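`CC(C)(C)[C:6]1=[CH:1][CH2:4][O:8][S@@:9](=O)[CH2:5]1>>CC(C)(C)[C:6]([CH:1]=[CH2:4])=[CH2:5].O=[S:9]=[O:8]`

`O=[S@@:9]1[CH2:5][CH:6]=[CH:1][CH2:4][O:8]1>>O=[S:9]=[O:8].[CH2:5]=[CH:6][CH:1]=[CH2:4]`

The pair shown is made of two reactions of a single class: each time, from left to right as drawn, a retro-hetero-Diels-Alder loss of sulfur dioxide from a sultine to a diene.

Single change between the two structures: the tert-butyl member has a tert-butyl group on C6, and the hydrogen member has a hydrogen atom there. Left-hand side, each member: one molecule, a six-membered ring running C6, C1, C4, O8, S9, C5, with a C6-C1 double bond and a further oxygen on S9 outside the ring. Right-hand side, each member: two molecules, sulfur dioxide and an open-chain diene with the carbon chain C5, C6, C1, C4. Both members change the same bonds. C5-S9 and C4-O8 break, which makes C5 and C4 the two ends of the diene. C5-C6 rises to a double bond, and so does C1-C4. C6-C1 drops to a single bond. O8-S9 rises to a double bond, and S9 and O8 stand in the sulfur dioxide. The changed group stands directly on an atom whose bonds change. On the left-hand side that atom is the ring carbon C6, next to C5, the carbon of the breaking C5-S9 bond. On the right-hand side the group is on C6 as an inner carbon of the diene, double-bonded to C5 and single-bonded to C1.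

Only the medium changes; the reaction energies stay electronic and at B3LYP-D3(BJ)/def2-SVP; in the solvent model no structure is relaxed again: reactants and products stand as optimised in the gas phase; for both members the reaction energy is taken between the separate, relaxed molecules of the two sides, right-hand side less left-hand side; lower means further towards the negative; at 1.0 kcal/mol or less apart, two reaction energies are too close to call.

The reaction energies in the gas phase are 19.4 kcal/mol (the tert-butyl member) and 14.4 kcal/mol (the hydrogen member); the hydrogen member's reaction energy is the lower of the two, by 5.0 kcal/mol.

The tert-butyl member has a reaction energy of 20.6 kcal/mol in a conductor-like polarizable continuum model of acetonitrile, the hydrogen member one of 15.5 kcal/mol; the two differ by 5.1 kcal/mol, with the hydrogen member the lower.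

Run the hydrogen member's reaction forwards and the tert-butyl member's backwards, on paper: the energy of that exchange is the hydrogen member's reaction energy less the tert-butyl member's.

The shifts from the gas phase to the conductor-like model of acetonitrile are +1.2 kcal/mol (the tert-butyl member) and +1.1 kcal/mol (the hydrogen member); that takes the difference from -5.0 kcal/mol to -5.1 kcal/mol: a change of 0.1 kcal/mol.

From 266 reactions of this class 306 pairs were formed and counted: 0.3 kcal/mol is the median size of a difference's change, 0.6 kcal/mol that of a reaction energy's shift; in eight pairs out of ten the change is 0.7 kcal/mol or less; for the 159 pairs that can be ranked in the gas phase, the ranking in the conductor-like model of acetonitrile is the same in 140, reversed in none and too close to call in 19; this pair was itself counted for the class.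

In the case of one more pair from this class, take the difference as it stands in the gas phase and use that value in the conductor-like model of acetonitrile: eight pairs out of ten stay within 0.7 kcal/mol; the ranking is kept in 140 of 159 ranked pairs; one reaction energy alone shifts by 0.6 kcal/mol in the median, at least double the 0.3 kcal/mol of a difference; the counts compare one setting with the other and give no verdict on the continuum model.

For this pair the rule is off by 0.1 kcal/mol, a miss within the 0.7 kcal/mol that covers eight pairs in ten; in the gas phase as in the conductor-like model of acetonitrile, the lower reaction energy belongs to the hydrogen member.

How often such an estimate holds was counted on some computed cases of the class; for further cases it may hold less often.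

A basis as small as def2-SVP describes oxidised sulfur poorly. B3LYP-D3(BJ)/def2-SVP puts the gas-phase reaction energies too high: on the same geometries ωB97M-V/def2-TZVP gives +12.4 kcal/mol for the tert-butyl member and +8.8 kcal/mol for the hydrogen member.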